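The question is what separates the barrier of the step `[CH2:3]=[NH+:9][CH2-:6].[H]/N=[CH:8]\N>>[H]/N=[C:8](\N)[CH2:6][NH:9][CH3:3]` in two kinds of calculation, and what is to be allowed for on a next step of its class. In the azomethine ylide `[CH2:3]=[NH+:9][CH2-:6]`, N9 bears one hydrogen and the positive charge and stands between two methylene ends: C3, doubly bonded to N9, and C6, singly bonded to N9 and carrying the negative charge. In formamidine `[H]/N=[CH:8]\N`, C8 bears H8, an imine nitrogen by a double bond and an amino nitrogen by a single bond. In this step, as in every member of its class, a carbon-carbon bond forms, a carbon-hydrogen bond forms, a carbon-hydrogen bond breaks and a carbon-nitrogen double bond becomes a single bond; the members are steps that start from two molecules, all from a public data set and recomputed here. For the class it counts which bonds change and which of them share an atom, nothing else in the molecules; no member has more than 10 non-hydrogen atoms. C6-C8 forms, joining the negatively charged end of the ylide to the carbon of formamidine. The C8-H8 bond breaks and C3-H8 forms, which hands H8 to the other methylene end. C3-N9 drops to a single bond. At the saddle point the reacting atoms C3, N9, C6, C8 and H8 form a ring of five atoms. The product `[H]/N=[C:8](\N)[CH2:6][NH:9][CH3:3]` carries no formal charges: C8 now bears the methylene C6 in place of H8, C3 is now a methyl group, and N9 is an amine nitrogen between these two carbons. Both barriers are electronic energies in the gas phase, counted from the separated molecules, on geometries from B3LYP-D3(BJ)/def2-SVP. This step's barrier reads 23.4 kcal/mol at B3LYP/def2-SVP and 18.3 kcal/mol at B3LYP-D3(BJ)/def2-SVP, a move by -5.1 kcal/mol. For that change the class's median is -5.6 kcal/mol over 78 steps computed alike; eight of ten lie between -7.5 kcal/mol and -4.2 kcal/mol; this step lies inside that span. For a next step of this class computed alike, add the class's median to its barrier at B3LYP/def2-SVP and allow 1.9 kcal/mol either way for the barrier at B3LYP-D3(BJ)/def2-SVP: it held in eight of ten or more of these steps. On this step itself the barrier at B3LYP/def2-SVP lies 5.1 kcal/mol from the one at B3LYP-D3(BJ)/def2-SVP; the median added brings it to 17.8 kcal/mol, 0.5 kcal/mol away: within the allowance. This step belongs to the 78 steps counted.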